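`C[N+:1]([B-:5](F)(F)[CH2:3][C:8](c1ccco1)=[CH2:6])=[CH2:2]>>C[N:1]([B:5](F)F)[CH2:2][CH2:6][C:8](c1ccco1)=[CH2:3]`

`C[N+:1]([B-:5](F)(F)[CH2:3][C:8](c1cccc(Cl)c1)=[CH2:6])=[CH2:2]>>C[N:1]([B:5](F)F)[CH2:2][CH2:6][C:8](c1cccc(Cl)c1)=[CH2:3]`

Read from left to right, both reactions drawn here are of one class: each is a transfer of the allyl group from boron to the imine carbon within the adduct of an allylborane with an imine, over a ring of six, giving an aminoborane.

The single change between the two structures is the group on C8: a 2-furyl group in the 2-furyl member, a 3-chlorophenyl group in the 3-chlorophenyl member. The 2-furyl group is a ring of five atoms, four carbons and one oxygen, joined to C8 through the carbon next to the oxygen. The 3-chlorophenyl group is a benzene ring with a chlorine on the carbon meta to the point of attachment. All else is common to both reactants. N1 carries a methyl group, a double bond to the methylene carbon C2 and a bond to B5, and it bears the formal positive charge. B5 bears the formal negative charge and carries two fluorines and the methylene carbon C3. C3 is joined to C8, and C8 is joined by a double bond to the methylene end C6. In both reactions the new bond C6-C2 forms and C3-B5 breaks. In the same step N1-C2 drops to a single bond, C6-C8 drops to a single bond, and C8-C3 rises to a double bond. C8 keeps its three neighbours, and the changed group stands on it, directly next to C3 and C6, the atoms at which a bond breaks and a bond forms. Each product is a neutral aminoborane: N1 carries the methyl group, C2 and B5 with its two fluorines; C2 is bonded to C6, C6 to C8, and C8 holds the changed group and a double bond to the terminal carbon C3.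

Electronic energy and the gas phase apply to every barrier here; no structure is optimised anew for either level: the geometries are those of B3LYP-D3(BJ)/def2-SVP; no lower barrier is named where the two lie within 1.0 kcal/mol; a barrier means, for both members, the height above the reactant at its lowest located minimum.

For the 2-furyl member the barrier at M06-2X/def2-TZVP is 6.6 kcal/mol, for the 3-chlorophenyl member it is 7.5 kcal/mol: the two lie 0.9 kcal/mol apart, too close to call.

At ωB97M-V/def2-TZVP one finds a barrier of 7.0 kcal/mol for the 2-furyl member and of 8.5 kcal/mol for the 3-chlorophenyl member; the 2-furyl member's is the lower by 1.5 kcal/mol.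

Set against M06-2X/def2-TZVP, ωB97M-V/def2-TZVP moves the 2-furyl member's barrier by +0.4 kcal/mol and the 3-chlorophenyl member's by +1.0 kcal/mol; with its sign, as the 3-chlorophenyl member's barrier less the 2-furyl member's, the gap reads +0.9 kcal/mol and then +1.5 kcal/mol: a move of 0.6 kcal/mol.

With 182 pairs of 134 reactions of this class counted, by size, the median move is 0.9 kcal/mol for a barrier and 0.2 kcal/mol for a gap, and eight gaps of ten move by 0.4 kcal/mol or less; of the 130 pairs with a called gap at M06-2X/def2-TZVP the order is the same at ωB97M-V/def2-TZVP for 127, the other way round for none and too close to call for 3; this pair is one of those counted.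

When a further pair of the class is taken up, carry the gap over from M06-2X/def2-TZVP to ωB97M-V/def2-TZVP unchanged and allow 0.4 kcal/mol, which covers eight cases of ten; against a gap's 0.2 kcal/mol, a barrier's own median move is 0.9 kcal/mol: twice as much or more; these numbers leave aside how near either level comes to the truth.

This pair's gap moves by 0.6 kcal/mol, beyond the allowance of 0.4 kcal/mol; too close to call at M06-2X/def2-TZVP, the pair's order is called at ωB97M-V/def2-TZVP: the 2-furyl member has the lower barrier.

How often such an estimate holds was counted on some computed cases of the class; for further cases it may hold less often.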